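The forecaster could see the structures and the bonds that change, and it could see none of the numbers of the calculation. The drawing before it was this: `c1coc([CH2:5][OH:7])n1.COC[CH:3]=[O:6]>>c1coc([CH:5]=[O:7])n1.COC[CH2:3][OH:6]`.

As drawn, from left to right, this step is an uncatalysed transfer of two hydrogens from an alcohol to a carbonyl group.

Partner A is `[OH:7][CH2:5]c1ncco1`, which bears H7, C5, O7 and H5, and partner B is `COC[CH:3]=[O:6]`, which bears C3 and O6. In partner A, C5 stands on the five-membered ring, at the ring carbon between its oxygen and its nitrogen, and it carries H5 and O7, which carries H7. In partner B, C3 is doubly bonded to O6 and carries a methoxymethyl group. On this drawing H5-C5 and O7-H7 break, and H5-C3 and H7-O6 form; C5-O7 rises to a double bond and C3-O6 drops to a single bond.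

What would someone make of this drawing alone? The forecaster reasoned that moving a hydrogen between two carbons would force both partners to bend out of their preferred geometries. It reasoned that no metal or strong acid would be on hand to polarise the carbonyl. The forecaster concluded that the barrier would owe its height to these two costs. The forecaster judged the reaction close to thermoneutral, so the transition state should be central. The forecaster expected H5-C5 to stretch to a length typical of such moves between carbons. The forecaster expected O7-H7 to lengthen by less in absolute terms.

What does the saddle point look like? The path runs in one stage, and the saddle point has a single imaginary frequency of 1507i cm-1.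

How long is the breaking bond on carbon? For the bond from C5 to H5, the calculation has an H5-C5 distance of 1.10 Å at the reactant end of the path and then an H5-C5 distance of 1.36 Å at the transition state. The forecast of 1.35 Å for H5-C5 proved 0.01 Å too short, which counts as a hit.

And the breaking bond on oxygen? The path opens with an O7-H7 distance of 0.97 Å at the reactant end of the path and arrives at an O7-H7 distance of 1.18 Å at the transition state. The forecast of 1.20 Å for O7-H7 proved 0.02 Å too long, which counts as a hit. The new bonds at that point have an H5-C3 distance of 1.34 Å and an H7-O6 distance of 1.20 Å.

How far has each bond come? Bond orders are Wiberg bond orders in the IAO basis and charges are IAO charges, at B3LYP-D3(BJ)/def2-SVP. The bond order of H5-C5 at the transition state, 0.45, and that of O7-H7, 0.45, are about the same, and the bond order of H5-C3 at the transition state, 0.46, and that of H7-O6, 0.43, are about the same. On average the four forming and breaking bonds stand at 49% of their change in bond order at the transition state, and the step has a synchronicity of 0.97 at the transition state. The blind forecast that the transition state would be central holds: the transition state is central.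

Does charge cross between the partners at that point? Partner A has given up 0.20 e of charge at the transition state, and partner B has taken up 0.20 e of charge at the transition state. On the carbonyl carbon of partner B, the calculation has 0.29 e on C3 at the reactant end of the path and then 0.14 e on C3 at the transition state.

What remains is the energy. Unless the sentence names something else, read every energy as enthalpy at ωB97M-V/def2-TZVP on geometries from B3LYP-D3(BJ)/def2-SVP in the gas phase and every barrier as measured from the separated molecules. Between the two sides the calculation places a reaction energy of -0.4 kcal/mol at ωB97M-V/def2-TZVP//B3LYP-D3(BJ)/def2-SVP in the gas phase, in enthalpy, between the separate, relaxed molecules of the two sides. Split into distortion and interaction, the 49.2 kcal/mol of electronic energy to distort partner A, the 14.3 kcal/mol of electronic energy to distort partner B and the electronic interaction energy of -45.9 kcal/mol between them add up to the barrier of 17.6 kcal/mol in electronic energy above the separated molecules at B3LYP-D3(BJ)/def2-SVP in the gas phase. For the step as a whole, the climb comes out as a barrier of 24.8 kcal/mol at ωB97M-V/def2-TZVP//B3LYP-D3(BJ)/def2-SVP in the gas phase, in enthalpy, above the separated molecules. The blind forecast of 36.0 kcal/mol for the barrier in enthalpy above the separated molecules at ωB97M-V/def2-TZVP//B3LYP-D3(BJ)/def2-SVP in the gas phase proved 11.2 kcal/mol too high.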